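The ring of atoms in which the bonds change has six members, four carbons from one molecule and two from the other: `CS(=O)(=O)[C:3]([CH:6]=[CH2:5])=[CH2:4].O=C[C:1](Br)=[CH2:8]>>CS(=O)(=O)[C:3]1=[CH:6][CH2:5][C@:1](Br)(C=O)[CH2:8][CH2:4]1`. One molecule is an open-chain diene with the carbon chain C4, C3, C6, C5, in which C4 and C5 are methylene ends and C6 carries a single hydrogen. C3, an inner carbon of the diene, bears a methylsulfonyl group. The other molecule, the dienophile, is an alkene whose C8 is a methylene end and whose C1 bears a bromine atom and a formyl group. Between the two molecules, C5-C1 forms and C4-C8 forms. Within them, C3-C4 drops to a single bond, C5-C6 drops to a single bond, C1-C8 drops to a single bond, and C6-C3 rises to a double bond. The product has a new ring of six carbons with one double bond in it, and C1 is now a stereocentre bound to two ring carbons, the bromine atom and the formyl group. The transition state taken here is endo, with the formyl group as the reference group on the dienophile, and s-cis at the carbonyl group on C1.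

This reaction's class has a card (the numbers of one class's reactions, counted together), which rests on 42 reactions of our own computing; each is, as drawn, a Diels-Alder reaction; they all pair a 2-substituted open-chain diene with a 1,1-disubstituted alkene; the card takes, of each reaction, the path that puts the dienophile's carbonyl, cyano or nitro group endo (under the diene, towards its two inner carbons) and places the carbon that bears it 1,4 to the diene's substituted carbon on the new ring. All energies here are electronic, at ωB97M-V/def2-TZVP//B3LYP-D3(BJ)/def2-SVP in the gas phase, and a barrier is measured from the separated molecules. On the card the middle eight tenths of the barriers run from 12.9 kcal/mol to 18.7 kcal/mol, around a median of 16.1 kcal/mol. The card checks itself: one member is left out and estimated by the median of the rest, and so each in turn; the mean miss is 1.8 kcal/mol, and 60% of the members are met within two kcal/mol. The other members' median gives this reaction 16.2 kcal/mol. This reaction's calculated barrier is 12.9 kcal/mol. Against the card's middle eight tenths this barrier lies at the span's lower edge, within 0.1 kcal/mol of that end. The estimate is 3.3 kcal/mol too high; this miss is larger than the card's mean error, 1.8 kcal/mol. At the saddle point, C5-C1 measures 2.52 Å to 2.87 Å in eight of ten of the card's reactions, 2.69 Å by the card's estimate and 2.87 Å in the calculation; C4-C8 measures 1.97 Å to 2.08 Å in eight of ten of the card's reactions, 2.02 Å by the card's estimate and 1.97 Å in the calculation. Which of the two forming bonds is the longer, the estimate has right: C5-C1.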